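`[C-:7]#[O+:9].C/[C:2](=N/N)[N:4](C)O`

C2 carries a methyl group and a double bond to a nitrogen that has an amino group on it, and its third neighbour is N4, which bears a methyl group and a hydroxyl group. Neither C2 nor N4 has a hydrogen on it, and the other reacting carbon, C7, has O9 as its one neighbour. The step as drawn: `[C-:7]#[O+:9].C/[C:2](=N/N)[N:4](C)O>>C/[C:2](=N/N)[C:7](=[O:9])[N:4](C)O`. What changes in this step is this: a carbon-carbon bond forms, a carbon-nitrogen bond forms, a carbon-nitrogen bond breaks and a carbon-oxygen triple bond becomes a double bond; the class of this step holds steps that start from two molecules, taken from a public data set and computed anew, that share one pattern of such changes with it. The class takes in which changing bonds share an atom and leaves out all else in a structure; in size the members go up to 10 non-hydrogen atoms. The small molecule is carbon monoxide, with the formal negative charge on C7 and the formal positive charge on O9. The larger molecule carries no formal charge. C7 ends up between C2 and N4: N4-C2 breaks, C7-C2 forms and N4-C7 forms in the same step, and C7-O9 drops to a double bond. At the saddle point three of the four labelled atoms form a ring, with the remaining labelled atom outside it. New in the product `C/[C:2](=N/N)[C:7](=[O:9])[N:4](C)O` is the carbon C7 between C2 and N4, bearing O9 by a double bond; C2 now has C7 where N4 stood, N4 has C7 where C2 stood, and the formal charges are gone. Both barriers are electronic energies in the gas phase, counted from the separated molecules, on geometries from B3LYP-D3(BJ)/def2-SVP. The barrier of this step: 52.6 kcal/mol at B3LYP-D3(BJ)/def2-SVP; 63.3 kcal/mol at ωB97M-V/def2-TZVP; the move, +10.7 kcal/mol. The 68 steps of its class computed alike show +8.7 kcal/mol in the median for that change, eight of ten between +6.4 kcal/mol and +11.5 kcal/mol: this step lies inside that span. Take the barrier at B3LYP-D3(BJ)/def2-SVP of a next step computed alike and add the median of its class; the barrier at ωB97M-V/def2-TZVP should lie within 2.8 kcal/mol of that: the sum lay that near in eight of ten or more of the steps counted. With nothing added this step's barriers at B3LYP-D3(BJ)/def2-SVP and at ωB97M-V/def2-TZVP lie 10.7 kcal/mol apart; the class's median added gives a sum of 61.3 kcal/mol, 2.0 kcal/mol away: within the allowance. This step is itself among the 68 steps counted.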